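Look at the board with me: `N#CC[N:7]=[N+:8]=[N-:1].O=C(C(F)(F)F)[CH:3]=[CH2:6]>>N#CC[N:7]1[N:8]=[N:1][C@H:3](C(=O)C(F)(F)F)[CH2:6]1`. What sits on the reacting atoms? On the left you have an azide, three nitrogens in a row: N7, N8 and N1. N7 carries a cyanomethyl group, a methylene with a cyano group on it. N1 is the bare end of the chain, with nothing attached and a formal negative charge. N8, in the middle, has the formal positive charge. The partner is an alkene with two unlike ends. C6 is a methylene end, two hydrogens and nothing else. C3 carries one hydrogen and a trifluoroacetyl group, so a carbonyl carbon stands directly on a reacting atom, and the three fluorines stand on the next carbon along.

Which ends join up? Read the product: N7 is bonded to C6, and N1 is bonded to C3. So the substituted nitrogen goes to the methylene end, and the bare nitrogen goes to the carbon with the trifluoroacetyl group. Count the ring in the product: N7, N8, N1, C3, C6, five atoms, closed by those two new bonds. And the old multiple bonds? C6-C3 drops to a single bond, and N7-N8 drops to a single bond. N8-N1 is drawn double on both sides of the arrow. No atom in the product carries a formal charge. C3 ends up with four different neighbours: hydrogen, the carbonyl carbon, N1 and C6. The cyano group and the trifluoroacetyl group keep all their own bonds. At the saddle point the reacting atoms form a ring of five atoms, and the carbonyl of the trifluoroacetyl group is s-cis to the reacting C6-C3 double bond.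

So how high is the barrier for this step? Energies are electronic, at B3LYP-D3(BJ)/def2-SVP; the barrier is counted from the complex of the two partners; each number in a solvent rests on single points at the gas-phase geometries and is set against the gas phase; 0.5 kcal/mol or less counts as about the same. The calculation finds a barrier of 14.3 kcal/mol in the gas phase. The saddle point in question is the one with N7 meeting C6 and N1 meeting C3. For acetonitrile, the conductor-like model lowers the barrier by 1.3 kcal/mol; SMD lowers it by 1.8 kcal/mol. For toluene, the conductor-like model lowers the barrier by 0.6 kcal/mol; SMD lowers it by 1.1 kcal/mol. Of the two solvents in the conductor-like model, acetonitrile gives the lower barrier, by 0.7 kcal/mol. The cyano group and the trifluoroacetyl group stand outside the five reacting atoms, as drawn. By charge is meant the IAO charge. The labelled atoms are the three nitrogens N7, N8 and N1 and the two alkene carbons C3 and C6; at them, N7-C6 and N1-C3 form, and N7-N8 and C6-C3 drop to a single bond. Signs aside, the labelled atoms bear 0.24 e less charge at the transition state than at the reactant end of the path. Of every 100 steps computed alike whose labelled atoms bear over 0.10 e less charge, signs aside, at the transition state, acetonitrile in the conductor-like model lowers the barrier in 31, leaves it about the same in 37 and raises it in 32: this step is one of the 31 with the lower barrier; in SMD acetonitrile lowers this step's barrier.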